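On seeing the structures, the forecaster thought of a shift of the methyl group from one ring carbon to its neighbour. The reactant `[CH3:2][c:5]1[cH:6][nH:1][c:7](N)[cH:9]1` is a five-membered ring holding N1, with an amino group on C7 and the methyl carbon C2 on C5. In the product `[CH3:2][C@@H:9]1[C-:5]=[CH:6][NH:1][C+:7]1N` the methyl carbon stands on C9, which now carries four single bonds, while C5 is drawn with a negative formal charge and C7 with a positive one. C2-C5 breaks and C2-C9 forms, and the three reacting atoms C2, C5 and C9 make up a ring of three atoms at the transition state.

The forecaster reasoned that the product gives up the cyclic conjugation of the starting ring. It reasoned that the positive centre at C7 would be supported by the lone pairs of the two nitrogen atoms beside it, but that this support could not make up for the lost conjugation and for a separate negative centre at C5. The product was therefore expected to lie high above the reactant. The forecaster pictured a bridged arrangement with the methyl carbon partly bonded to both ring carbons. Because of the high-lying product, the forecaster expected a late transition state, with the new bond close to complete and the old bond stretched. The breaking bond should accordingly be the longer of the two. For the barrier, the forecaster argued that a bond from a ring carbon to its substituent would be cleaved with no gain to offset it, so that the climb should be very high.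

The geometry comes before the energy. The path starts from C2-C5 measuring 1.50 Å at the reactant end of the path and ends with C2-C9 measuring 1.53 Å at the product end of the path. At the saddle point the calculation gives lengths of 1.86 Å for C2-C9 and 1.98 Å for C2-C5 at the transition state. For what follows, by bond order is meant the Wiberg bond order in the IAO basis, by charge the IAO charge, at B3LYP-D3(BJ)/def2-SVP. The migrating carbon is held by C2-C9 with a bond order of 0.56 at the transition state and C2-C5 with a bond order of 0.42. In terms of progress, C2-C9 has covered 56% of the way to its product bond order, and C2-C5 has covered 60% of the way to its product bond order. The calculation also gives a synchronicity of 0.96 at the transition state, and along the path the bonds change in one stage. The charges tell where the electrons go: the calculation finds C5 with a charge of -0.04 e at the reactant end of the path and then C5 with a charge of -0.32 e at the transition state. The methyl carbon itself appears as C2 with a charge of -0.31 e.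

Now the question is how high the saddle point stands. On the convention, what follows is electronic energy at ωB97M-V/def2-TZVP on geometries from B3LYP-D3(BJ)/def2-SVP in the gas phase wherever nothing else is named, with each barrier counted from the minimum at the reactant end of the path. The calculation gives a barrier of 105.3 kcal/mol in electronic energy above the minimum at the reactant end of the path at ωB97M-V/def2-TZVP//B3LYP-D3(BJ)/def2-SVP in the gas phase. The product end of the path is reached with a reaction energy of 66.5 kcal/mol in electronic energy between the minima at the two ends of the path at ωB97M-V/def2-TZVP//B3LYP-D3(BJ)/def2-SVP in the gas phase. As to the choice of functional, the same saddle point gives a barrier in electronic energy above the minimum at the reactant end of the path in the gas phase of 106.7 kcal/mol at B3LYP-D3(BJ)/def2-SVP, 105.6 kcal/mol at M06-2X/def2-TZVP and 105.3 kcal/mol at ωB97M-V/def2-TZVP.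

The guesses can now be taken one by one. On the forming bond, the blind forecast of 1.78 Å for C2-C9 at the transition state came out 0.08 Å too short, which counts as a hit. On the breaking bond, the forecast of 2.05 Å for C2-C5 came out 0.07 Å too long, which counts as a hit. On the place of the saddle point along the path, the blind forecast that the transition state would be late does not hold: the transition state is central. On the height of the climb, the blind forecast of 72.0 kcal/mol for the barrier in electronic energy above the minimum at the reactant end of the path at ωB97M-V/def2-TZVP//B3LYP-D3(BJ)/def2-SVP in the gas phase came out 33.3 kcal/mol too low.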